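The forecaster saw the two structures, the bonds that change and what was asked, and it saw no number from the calculation. As drawn, from left to right, this step is a 1,3-dipolar cycloaddition of an azomethine ylide to an alkene. Partner A is `C=C/[CH:1]=[N+:5](\[CH2-:7])C`, which bears C1, N5 and C7, and partner B is `[CH2:9]=[CH:2]CC#N`, which bears C2 and C9.

The drawings give the following. On partner A, C1 carries a vinyl group, N5 carries a methyl group and C7 is a bare methylene end. On partner B, C9 is the bare methylene end of the double bond and C2 carries a cyanomethyl group. The cyano group stands one saturated carbon away from the double bond. Bonds C1-C2 and C7-C9 form, C1-N5 drops to a single bond, C2-C9 drops to a single bond, and a five-membered ring closes.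

The forecaster reasoned that the vinyl group would spread the charge at C1. It expected C7 to stay a bare, electron-rich end that would reach for the alkene most easily. The forecaster judged that a cyano group so placed should offer only a weak inductive pull and no conjugation. Partner B should then behave almost like a plain monosubstituted alkene. The forecaster expected a barrier above that of an electron-poor alkene, but it thought a dipole this nucleophilic should still manage the climb. The forecaster reasoned that the unsubstituted ends C7 and C9 would meet easily, and it expected the terminal alkene carbon to carry the larger orbital coefficient. The forecaster pictured C7-C9 as the shorter contact at the transition state and C1-C2 as the longer one, since C1 and C2 would both carry substituents. The forecaster concluded that both forming bonds would still be long at the transition state, and it expected that transition state to come early.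

Now for the calculation. Energies are given in electronic energy at ωB97M-V/def2-TZVP//B3LYP-D3(BJ)/def2-SVP in the gas phase, unless something else is named, and a barrier is counted from the separated molecules. The transition state computed for this step is the endo one; the exo one lies lower in energy. Partner A brings the HOMO of partner A at -4.2 eV at B3LYP-D3(BJ)/def2-SVP and the LUMO of partner A at -0.9 eV at B3LYP-D3(BJ)/def2-SVP. Partner B brings the HOMO of partner B at -7.9 eV at B3LYP-D3(BJ)/def2-SVP and the LUMO of partner B at -0.5 eV at B3LYP-D3(BJ)/def2-SVP. The gap from the HOMO of partner B to the LUMO of partner A at B3LYP-D3(BJ)/def2-SVP, 7.0 eV, is larger than the gap from the HOMO of partner A to the LUMO of partner B at B3LYP-D3(BJ)/def2-SVP, 3.8 eV.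

Both molecules pay a price to reach the saddle point, and the electronic distortion energy of partner A at B3LYP-D3(BJ)/def2-SVP in the gas phase, 8.4 kcal/mol, and that of partner B, 7.5 kcal/mol, are about the same. Once bent, they meet with an electronic interaction energy of -19.2 kcal/mol between the two distorted partners at the transition state at B3LYP-D3(BJ)/def2-SVP in the gas phase. The climb comes out first as a 6.3 kcal/mol barrier in electronic energy above the complex of the two partners at ωB97M-V/def2-TZVP//B3LYP-D3(BJ)/def2-SVP in the gas phase. The saddle point itself carries a -0.5 kcal/mol barrier in electronic energy above the separated molecules at ωB97M-V/def2-TZVP//B3LYP-D3(BJ)/def2-SVP in the gas phase. The blind forecast of 14.0 kcal/mol for the barrier in electronic energy above the separated molecules at ωB97M-V/def2-TZVP//B3LYP-D3(BJ)/def2-SVP in the gas phase lies 14.5 kcal/mol over the calculated value. The step as a whole comes with a -71.1 kcal/mol reaction energy in electronic energy between the separate, relaxed molecules of the two sides at ωB97M-V/def2-TZVP//B3LYP-D3(BJ)/def2-SVP in the gas phase.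

Next, the geometry of the saddle point. The optimised structure has C1-C2 at 2.55 Å at the transition state. The forecast of 2.40 Å for C1-C2 is 0.15 Å shorter than the calculated value and counts as a hit. Across the other pair of atoms it has C7-C9 at 2.27 Å. The forecast of 2.15 Å for C7-C9 is 0.12 Å shorter than the calculated value and counts as a hit. For comparison, the path ends with C1-C2 at 1.56 Å at the product end of the path and C7-C9 at 1.53 Å.

Lengths tell one part of the story, and electron counts tell another. Bond orders are Wiberg bond orders in the IAO basis and charges are IAO charges, at B3LYP-D3(BJ)/def2-SVP. The saddle point has a C1-C2 bond order of 0.23 at the transition state and a C7-C9 bond order of 0.35. The remaining three bonds in the ring of reacting atoms show a C1-N5 bond order of 1.29, a C2-C9 bond order of 1.60 and an N5-C7 bond order of 1.29. Between the two molecules, partner A has given up 0.17 e of charge at the transition state, and partner B has taken up 0.17 e of charge at the transition state.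

How far have the new bonds come by this point? C1-C2 has covered 22% of the way to its product bond order at the transition state, and C7-C9 has covered 33% of the way to its product bond order. The two forming bonds have made 28% of their change in bond order on average. Along the path the bonds change in one stage. As for where the saddle point sits on the path, the blind forecast that the transition state would be early holds: the transition state is early.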